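On seeing the two structures, the forecaster thought of a ring closure in one transition state, in which an open chain of four carbons adds across a triple bond. The chain is `[CH2:6]=[C:3](C)/[CH:5]=[CH:8]/SC`, with a methylthio group on the end carbon C8, a methyl group on the inner carbon C3 and a bare methylene end at C6. The other molecule is `[CH:9]#[C:2]C#N`, whose carbon C2 carries the cyano group while C9 carries only a hydrogen. The product `CS[C@@H]1C=C(C)CC=C1C#N` is a six-membered ring with the methylthio and cyano groups on neighbouring carbons.

What would the two new bonds look like at the top of the barrier? The forecaster reasoned that the sulfur group pushes the occupied frontier orbital of the chain up and puts its largest end coefficient on C6. The forecaster reasoned that the cyano group would pull the empty orbital of the alkyne down and that its weight should gather on C9. The overlap of C6 with C9 was expected to be the strongest, so C6-C9 should be the shorter of the two contacts and C8-C2 the longer. The methyl group on C3 was thought to change nothing in this.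

How high would the climb be? The forecaster argued that a chain with a sulfur donor and an alkyne with a cyano group should react readily. It reasoned further that a linear alkyne has to bend, which should make it less reactive than an alkene activated in the same way, so the guessed barrier was set somewhat up.

Where on the path would the saddle point lie? The forecaster judged that both new bonds would still be long there and that the chain would be only partly distorted, so the transition state was expected to be early.

Now to the optimised saddle point, where the reacting atoms form a ring of six. For the names used from here on, partner A is `[CH2:6]=[C:3](C)/[CH:5]=[CH:8]/SC`, which bears C3, C5, C6 and C8, and partner B is `[CH:9]#[C:2]C#N`, which bears C2 and C9. The geometry comes with a single imaginary frequency of 421i cm-1, and in that motion C6-C9 makes up 94% of the stretching of the two forming bonds in the imaginary mode.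

The contact between the methylene end and the hydrogen-bearing alkyne carbon is taken up at once: the structure has a C6-C9 distance of 2.02 Å at the transition state. On this length, the forecast of 2.15 Å for C6-C9 came out 0.13 Å too long, which counts as a hit.

The contact next to sulfur and the cyano group is the other one to ask about, and the optimised structure shows a C8-C2 distance of 2.86 Å. The forecast of 2.50 Å for C8-C2 came out 0.36 Å too short. At the far end both contacts are ordinary single bonds, with a C6-C9 distance of 1.50 Å at the product end of the path and a C8-C2 distance of 1.51 Å.

What does the climb consist of? A word on conventions is needed here: unless something else is named, an energy here is an electronic energy at M06-2X/def2-TZVP on geometries from B3LYP-D3(BJ)/def2-SVP in the gas phase, and a barrier is counted from the separated molecules. Bending the chain takes 12.5 kcal/mol of electronic energy to distort partner A into its transition-state shape at B3LYP-D3(BJ)/def2-SVP in the gas phase. The alkyne needs 10.2 kcal/mol of electronic energy to distort partner B into its transition-state shape at B3LYP-D3(BJ)/def2-SVP in the gas phase. Against these stands an electronic interaction energy of -15.4 kcal/mol between the two distorted partners at the transition state at B3LYP-D3(BJ)/def2-SVP in the gas phase.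

How high is the barrier itself? With the functional and basis set varied, keeping the structures of the saddle point and of the minima on both sides as B3LYP-D3(BJ)/def2-SVP gave them, the barrier in electronic energy above the separated molecules in the gas phase is 7.2 kcal/mol at B3LYP-D3(BJ)/def2-SVP, 10.3 kcal/mol at B3LYP-D3(BJ)/def2-TZVP, 8.1 kcal/mol at PBE0-D3(BJ)/def2-TZVP, 13.0 kcal/mol at ωB97X-D/def2-SVP and 15.2 kcal/mol at M06-2X/def2-TZVP. As to that final figure, the blind forecast of 15.5 kcal/mol for the barrier in electronic energy above the separated molecules at M06-2X/def2-TZVP//B3LYP-D3(BJ)/def2-SVP in the gas phase came out 0.3 kcal/mol too high, which counts as a hit. The ring closure ends with a reaction energy of -65.1 kcal/mol in electronic energy between the separate, relaxed molecules of the two sides at M06-2X/def2-TZVP//B3LYP-D3(BJ)/def2-SVP in the gas phase.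

How far have the bonds come at the saddle point? For what follows, bond orders are Wiberg bond orders in the IAO basis and charges are IAO charges, at B3LYP-D3(BJ)/def2-SVP. In these terms C6-C9 stands at 42% of its change in bond order at the transition state, whereas C8-C2 stands at 10% of its change in bond order. The bonds inside the two partners can be read the same way: the calculation finds a bond order of 1.42 for C6-C3, a bond order of 1.29 for C3-C5 and a bond order of 1.55 for C5-C8. The former triple bond keeps a bond order of 2.33 for C9-C2. Charge has moved as well, for partner A has given up 0.24 e of charge at the transition state.

The remaining question is the place of the saddle point on the path. By the bond orders, on average the two forming bonds stand at 26% of their change in bond order at the transition state. On that question of position, the blind forecast that the transition state would be early holds: the saddle point is early.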